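Let us start with what is drawn on the board. The two partners are `[CH2:9]=[O+:4][O-:6]` and `O=[N+]([O-])/[CH:8]=[CH:3]/C1CC1`. In the three-atom partner, C9 is a methylene end double-bonded to O4, which carries the formal plus charge, and O4 is joined to O6, which carries the formal minus charge. In the other partner, C8 bears the nitro group and C3 bears the cyclopropyl group, and the two groups stand trans across the double bond.

Either end of the three-atom partner can reach either alkene carbon, and that is our fork. One pairing joins C9 to C3 and O6 to C8: C9-C3 forms, O6-C8 forms, and the nitro-bearing carbon ends up bonded to oxygen. Written out, that reaction is `[CH2:9]=[O+:4][O-:6].O=[N+]([O-])/[CH:8]=[CH:3]/C1CC1>>O=[N+]([O-])[C@@H:8]1[O:6][O:4][CH2:9][C@H:3]1C1CC1`. The other pairing joins C9 to C8 and O6 to C3: C9-C8 forms, O6-C3 forms, and the nitro-bearing carbon ends up bonded to carbon. Written out, that one is `[CH2:9]=[O+:4][O-:6].O=[N+]([O-])/[CH:8]=[CH:3]/C1CC1>>O=[N+]([O-])[C@@H:8]1[CH2:9][O:4][O:6][C@H:3]1C1CC1`. In both pairings C9-O4 drops to a single bond and C3-C8 drops to a single bond. Each product holds a five-membered ring with an oxygen-oxygen bond in it. Each pairing comes in an endo and an exo shape. That gives us four paths: the exo nitro-bearing carbon at oxygen path, the endo nitro-bearing carbon at carbon path, the endo nitro-bearing carbon at oxygen path and the exo nitro-bearing carbon at carbon path.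

What would one say from the drawings alone? The forecaster reasoned that O6 would be the nucleophilic end and C9 the electrophilic end. It reasoned that the nitro group would draw density from C8 and leave C3 as the electrophilic site. The forecaster expected that the cyclopropyl group would support positive character building at C3. The forecaster judged that O6 at C3 with C9 at C8 would be the best match, and that the reversed pairing would be mismatched and clearly costlier. The forecaster reasoned that the endo shape would bring the nitro oxygens close to the negatively charged oxygens and bring repulsion with it. The forecaster expected that exo would lie below endo within each pairing.

What follows is electronic energy at ωB97M-V/def2-TZVP on geometries from B3LYP-D3(BJ)/def2-SVP in the gas phase wherever nothing else is named, with each barrier counted from the separated molecules. On the ordering of the four paths, the blind forecast that the barriers would rise in the order the exo nitro-bearing carbon at carbon path, the endo nitro-bearing carbon at carbon path, the exo nitro-bearing carbon at oxygen path and the endo nitro-bearing carbon at oxygen path holds as far as the calculation tells them apart: in rising order of the barrier in electronic energy above the separated molecules at ωB97M-V/def2-TZVP//B3LYP-D3(BJ)/def2-SVP in the gas phase: the endo nitro-bearing carbon at carbon path, -5.9 kcal/mol, and the exo nitro-bearing carbon at carbon path, -5.2 kcal/mol, about the same; the exo nitro-bearing carbon at oxygen path, -3.2 kcal/mol; the endo nitro-bearing carbon at oxygen path, -1.7 kcal/mol.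

What do the saddle points look like? We walk the paths in turn and read off the two forming contacts. The optimised structures begin with lengths of 2.32 Å for C9-C3 and 2.29 Å for O6-C8 at the transition state of the exo nitro-bearing carbon at oxygen path. Next we have lengths of 2.51 Å for C9-C8 and 2.37 Å for O6-C3 at the transition state of the endo nitro-bearing carbon at carbon path. Then comes lengths of 2.37 Å for C9-C3 and 2.30 Å for O6-C8 at the transition state of the endo nitro-bearing carbon at oxygen path. The fourth saddle point has lengths of 2.51 Å for C9-C8 and 2.32 Å for O6-C3 at the transition state of the exo nitro-bearing carbon at carbon path.

We need a convention before any talk of progress: the bond orders are of Wiberg's kind, in the IAO basis and the charges are IAO charges, at B3LYP-D3(BJ)/def2-SVP. How far along are these structures? The transition state is early in all four paths. On the two paths that pair C9 with C8, O6-C3 and C9-C8 are about equally far along at the transition state of the endo nitro-bearing carbon at carbon path, and O6-C3 and C9-C8 are about equally far along at the transition state of the exo nitro-bearing carbon at carbon path.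

Now we set the barriers side by side, one pair at a time. Within the pairing of C9 with C8, the barrier in electronic energy above the separated molecules at ωB97M-V/def2-TZVP//B3LYP-D3(BJ)/def2-SVP in the gas phase of the exo nitro-bearing carbon at carbon path and that of the endo nitro-bearing carbon at carbon path lie 0.7 kcal/mol apart, which counts as about the same. The endo nitro-bearing carbon at carbon path and the exo nitro-bearing carbon at carbon path lie too close to name a winner. Across the fork, the barrier in electronic energy above the separated molecules at ωB97M-V/def2-TZVP//B3LYP-D3(BJ)/def2-SVP in the gas phase of the exo nitro-bearing carbon at oxygen path lies 2.7 kcal/mol above that of the endo nitro-bearing carbon at carbon path. Staying with the endo shape, the barrier in electronic energy above the separated molecules at ωB97M-V/def2-TZVP//B3LYP-D3(BJ)/def2-SVP in the gas phase of the endo nitro-bearing carbon at oxygen path lies 4.2 kcal/mol above that of the endo nitro-bearing carbon at carbon path. The four paths span a range of 4.2 kcal/mol between the lowest and the highest value of the barrier in electronic energy above the separated molecules at ωB97M-V/def2-TZVP//B3LYP-D3(BJ)/def2-SVP in the gas phase in the series.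

Where does the charge sit at these saddle points? On the terminal oxygen the calculation has -0.37 e on O6 at the transition state of the exo nitro-bearing carbon at oxygen path, beside -0.40 e on O6 at the transition state of the endo nitro-bearing carbon at carbon path. The same atom shows -0.37 e on O6 at the transition state of the endo nitro-bearing carbon at oxygen path and -0.39 e on O6 at the transition state of the exo nitro-bearing carbon at carbon path. The alkene carbon bonding to C9 carries -0.13 e on C3 at the transition state of the exo nitro-bearing carbon at oxygen path, beside -0.16 e on C8 at the transition state of the endo nitro-bearing carbon at carbon path. Its counterparts show -0.14 e on C3 at the transition state of the endo nitro-bearing carbon at oxygen path and -0.17 e on C8 at the transition state of the exo nitro-bearing carbon at carbon path.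

That leaves the far side of the fork, the two ring products `O=[N+]([O-])[C@@H]1OOC[C@H]1C1CC1` and `O=[N+]([O-])[C@@H]1COO[C@H]1C1CC1`. Turning to the whole reaction, in rising order of the reaction energy in electronic energy between the separate, relaxed molecules of the two sides at ωB97M-V/def2-TZVP//B3LYP-D3(BJ)/def2-SVP in the gas phase: the endo nitro-bearing carbon at oxygen path, -69.9 kcal/mol, and the endo nitro-bearing carbon at carbon path, -69.6 kcal/mol, and the exo nitro-bearing carbon at carbon path, -68.9 kcal/mol, and the exo nitro-bearing carbon at oxygen path, -68.9 kcal/mol, about the same.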